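`Br[c:1]1[cH:3][cH:5]o[cH:7]1.O=C1C=C(Cl)C(=O)[CH:8]=[CH:9]1`

Two new bonds, C5-C9 and C7-C8, separate the two sides of this step: `Br[c:1]1[cH:3][cH:5]o[cH:7]1.O=C1C=C(Cl)C(=O)[CH:8]=[CH:9]1>>O=C1C=C(Cl)C(=O)[C@H:8]2[C@@H:7]3O[C@@H:5]([CH:3]=[C:1]3Br)[C@@H:9]12`. No bond is drawn as breaking outright. On the five-membered ring, C5-C3 drops to a single bond, C1-C7 drops to a single bond and C3-C1 rises to a double bond; on the six-membered ring, C9-C8 drops to a single bond. The bromine stays on C1, and the ring oxygen stays bonded to C5 and C7. The chlorine stays on its carbon of the six-membered ring, and the double bond at that carbon is drawn on both sides. In the product, C5, C3, C1, C7, C8 and C9 make up a new six-membered ring, and the oxygen bridges C5 and C7 across it. As drawn, from left to right, this step is a Diels-Alder reaction.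

The saddle point is an endo one, with the reacting atoms in a ring of six atoms. It and the minima on both sides were optimised at B3LYP-D3(BJ)/def2-SVP, and every other level here is a single point on those geometries. How high does the saddle point lie, how much energy separates the two sides, and how far do these numbers differ from level to level? The level is B3LYP-D3(BJ)/def2-SVP in the gas phase, the energies are given in electronic energy and a barrier is counted from the separated molecules, unless something else is named. The optimised structures give a 9.9 kcal/mol barrier above the separated molecules, in electronic energy at B3LYP-D3(BJ)/def2-SVP in the gas phase. For the two sides, the calculation has a reaction energy that comes to -10.3 kcal/mol between the separate, relaxed molecules of the two sides, in electronic energy at B3LYP-D3(BJ)/def2-SVP in the gas phase.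

The single points begin with B3LYP/def2-SVP, which yields a 22.7 kcal/mol barrier above the separated molecules, in electronic energy at B3LYP/def2-SVP//B3LYP-D3(BJ)/def2-SVP in the gas phase. The two sides now stand at a reaction energy that comes to 1.6 kcal/mol between the separate, relaxed molecules of the two sides, in electronic energy at B3LYP/def2-SVP//B3LYP-D3(BJ)/def2-SVP in the gas phase. In electronic energy in the gas phase, the change from B3LYP-D3(BJ)/def2-SVP to B3LYP/def2-SVP//B3LYP-D3(BJ)/def2-SVP raises the barrier, counted from the separated molecules, by 12.8 kcal/mol.

A second single point brings a 5.5 kcal/mol barrier above the separated molecules, in electronic energy at PBE0-D3(BJ)/def2-SVP//B3LYP-D3(BJ)/def2-SVP in the gas phase. Its value for the two sides is a reaction energy that comes to -19.4 kcal/mol between the separate, relaxed molecules of the two sides, in electronic energy at PBE0-D3(BJ)/def2-SVP//B3LYP-D3(BJ)/def2-SVP in the gas phase. In electronic energy in the gas phase, the change from B3LYP-D3(BJ)/def2-SVP to PBE0-D3(BJ)/def2-SVP//B3LYP-D3(BJ)/def2-SVP lowers the barrier, counted from the separated molecules, by 4.4 kcal/mol.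

The third single point brings an 11.5 kcal/mol barrier above the separated molecules, in electronic energy at ωB97X-D/def2-SVP//B3LYP-D3(BJ)/def2-SVP in the gas phase. For the two sides, it returns a reaction energy that comes to -16.3 kcal/mol between the separate, relaxed molecules of the two sides, in electronic energy at ωB97X-D/def2-SVP//B3LYP-D3(BJ)/def2-SVP in the gas phase. In electronic energy in the gas phase, the change from B3LYP-D3(BJ)/def2-SVP to ωB97X-D/def2-SVP//B3LYP-D3(BJ)/def2-SVP raises the barrier, counted from the separated molecules, by 1.6 kcal/mol.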